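`C[C:3](=[O:1])[O:7][C@H:5]1CC[CH2:9]1`

Both esters carry the same acyl part, a methyl group on C3, with O1 as the carbonyl oxygen and O7 as the oxygen that links C3 to C5. In `C[C:3](=[O:1])[O:7][CH:5]1CC[CH2:9]1`, the cyclobutyl member, C5 and C9 are neighbours in a four-membered ring, and C5 bears O7 and two ring carbons. In `C[C:3](=[O:1])[O:7][CH2:5][CH2:9]CCl`, the 3-chloropropyl member, C5 is a methylene carbon joined to O7 and C9, and C9 carries a chloromethyl group. The group on O7 is what varies, and it contains the reacting atoms C5 and C9. In both esters H9-O1 forms, H9-C9 breaks and C5-O7 breaks, and the reacting atoms form a ring of six atoms at the transition state. The products are acetic acid with `C1=CCC1` from the cyclobutyl member and acetic acid with `C=CCCl` from the 3-chloropropyl member.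

From the structures one would expect positive character to gather on C5 during the stretching of C5-O7. The forecaster reasoned that C5 should carry that character better with two carbon substituents than with one. The forecaster argued that the chlorine in the chain should disfavour that charge further. The forecaster judged that the penalties of the four-membered ring would cancel part of the advantage of the secondary C5 and not all of it. The forecaster concluded that the cyclobutyl ester would have the lower barrier and guessed the size of the gap.

Barriers are counted from the reactant at its lowest located minimum; unless something else is named they are given in electronic energy, in the gas phase, at ωB97M-V/def2-TZVP//B3LYP-D3(BJ)/def2-SVP. The blind forecast that the cyclobutyl member would have the lower barrier does not hold: the barrier in electronic energy above the reactant at its lowest located minimum at ωB97M-V/def2-TZVP//B3LYP-D3(BJ)/def2-SVP in the gas phase for the 3-chloropropyl member, 52.2 kcal/mol, is lower than that for the cyclobutyl member, 54.2 kcal/mol. As for the size of the gap, the blind forecast of 2.0 kcal/mol for the gap by which the cyclobutyl member would lie below the other, both barriers taken in electronic energy above the reactant at its lowest located minimum at ωB97M-V/def2-TZVP//B3LYP-D3(BJ)/def2-SVP in the gas phase, came out 4.0 kcal/mol too large. Stated as one difference, the barrier in electronic energy above the reactant at its lowest located minimum at ωB97M-V/def2-TZVP//B3LYP-D3(BJ)/def2-SVP in the gas phase of the cyclobutyl member lies 2.0 kcal/mol above that of the 3-chloropropyl member. For comparison, the barrier in electronic energy above the reactant at its lowest located minimum at B3LYP-D3(BJ)/def2-SVP in the gas phase for the cyclobutyl member, 49.6 kcal/mol, is higher than that for the 3-chloropropyl member, 48.5 kcal/mol.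

What separates the two transition states? By bond order is meant the Wiberg bond order in the IAO basis, by charge the IAO charge, at B3LYP-D3(BJ)/def2-SVP. C5 belongs to the varied group. The next question concerns the bond from C5 to O7. In the optimised saddle points, C5-O7 at the transition state of the cyclobutyl member, 2.04 Å, is longer than that bond at the transition state of the 3-chloropropyl member, 1.93 Å. The two ends of that bond come next. At C5, the charge on C5 at the transition state of the 3-chloropropyl member, -0.04 e, is more negative than that at the transition state of the cyclobutyl member, 0.09 e. At O7, the charge on O7 at the transition state of the 3-chloropropyl member, -0.43 e, is more positive than that at the transition state of the cyclobutyl member, -0.48 e. Among the other reacting atoms, the two members are about the same in the charge on H9, the charge on C9 and the charge on O1, all at the transition state.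

That leaves the transfer of H9 from C9 to O1. On the oxygen side, H9-O1 at the transition state of the 3-chloropropyl member, 1.23 Å, is shorter than that bond at the transition state of the cyclobutyl member, 1.29 Å. At the carbon end of the transfer, H9-C9 at the transition state of the cyclobutyl member, 1.32 Å, is shorter than that bond at the transition state of the 3-chloropropyl member, 1.39 Å. Within one member the bonds can also be set against each other. At the transition state of the 3-chloropropyl member, H9-C9 and C5-O7 are about equally far along, and C5-O7 and H9-O1 are about equally far along at the transition state of the 3-chloropropyl member. Along the path as a whole, the transition state is central in both members. At the end of the step, the reaction energy in electronic energy between the separate, relaxed molecules of the two sides at ωB97M-V/def2-TZVP//B3LYP-D3(BJ)/def2-SVP in the gas phase for the cyclobutyl member, 24.2 kcal/mol, is higher than that for the 3-chloropropyl member, 18.9 kcal/mol.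

How does the H9-C9 distance at the transition state go with the barrier in this pair?

In this pair the lower barrier in electronic energy above the reactant at its lowest located minimum at ωB97M-V/def2-TZVP//B3LYP-D3(BJ)/def2-SVP in the gas phase goes with the longer H9-C9 distance at the transition state.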